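`C=C/[CH:5]=[C:3](CC)\[CH:4]=[CH:8]/[CH3:2]>>C=C[CH2:5]/[C:3](CC)=[CH:4]\[CH:8]=[CH2:2]`

`C=C/[CH:5]=[C:3](C)\[CH:4]=[CH:8]/[CH3:2]>>C=C[CH2:5]/[C:3](C)=[CH:4]\[CH:8]=[CH2:2]`

Taken from left to right as drawn, the one reaction is a [1,5]-sigmatropic hydrogen shift and so is the other.

The ethyl member and the methyl member differ in one group, the substituent on C3: an ethyl group in the ethyl member, a methyl group in the methyl member. The left-hand side of each member is an open chain with three carbon-carbon double bonds; at one end stands a vinyl group on C5, and at the other end stands C2, a carbon bearing three hydrogens, H2 among them. The right-hand side is an open chain with three carbon-carbon double bonds as well; C2 is now a methylene end, and C5 is a methylene link between the vinyl group and C3. The right-hand side has the H2-C5 bond, and the H2-C2 bond is gone. C2-C8 and C4-C3 rise to double bonds; C8-C4 and C3-C5 drop to single bonds. On both sides the group stands on C3, an atom of two of these bonds.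

Gas phase and electronic energy are common to the four reaction energies; either member's reaction energy is a difference between the reactant and the product, each at its lowest located minimum: right-hand side less left-hand side; a difference of 1.0 kcal/mol or less is too close to call; above that, the lower reaction energy is the more negative or less positive one; reactants and products keep the structures optimised at B3LYP-D3(BJ)/def2-SVP, at whichever level their energy is computed. The ethyl member's reaction energy at B3LYP-D3(BJ)/def2-SVP amounts to 4.3 kcal/mol, the methyl member's to 3.5 kcal/mol; neither is named as the lower, since 0.8 kcal/mol is too close to call. At ωB97M-V/def2-TZVP the reaction energy of the ethyl member is 3.3 kcal/mol and that of the methyl member 0.6 kcal/mol: the methyl member is lower in reaction energy by 2.7 kcal/mol. The difference, the methyl member's reaction energy less the ethyl member's, is what a formal exchange would cost or give: the methyl member's reaction forwards together with the ethyl member's backwards. The shifts from B3LYP-D3(BJ)/def2-SVP to ωB97M-V/def2-TZVP are -1.0 kcal/mol (the ethyl member) and -2.9 kcal/mol (the methyl member): the difference goes from -0.8 kcal/mol to -2.7 kcal/mol, a change of 1.9 kcal/mol. Within the class (146 counted pairs from 105 reactions), by size, reaction energies shift by 1.9 kcal/mol in the median and differences change by 0.7 kcal/mol; eight in ten differences change by no more than 1.6 kcal/mol; 81 pairs can be ranked at B3LYP-D3(BJ)/def2-SVP, and at ωB97M-V/def2-TZVP the ranking is unchanged in 57, reversed in none and lost, as too close, in 24; this pair was itself counted. If the pair is a new one of this class, take the difference as it stands at B3LYP-D3(BJ)/def2-SVP and use that value at ωB97M-V/def2-TZVP: eight pairs out of ten stay within 1.6 kcal/mol; in 57 of the 81 ranked pairs the lower member stays the same; single reaction energies are shifted at least twice as much, 1.9 kcal/mol against 0.7 kcal/mol in the median; the counts compare one setting with the other and give no verdict on either level. This pair's own difference changes by 1.9 kcal/mol between the two settings, outside the rule's 1.6 kcal/mol; the call is too close at B3LYP-D3(BJ)/def2-SVP; at ωB97M-V/def2-TZVP the lower reaction energy belongs to the methyl member.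

How often such an estimate holds was counted on some computed cases of the class; for further cases it may hold less often.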